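What changes in this step, and how far apart do two calculations put its barrier?

Start with the drawing: `C[C:2]([CH3:6])=[CH:5]/[C:4](C)=[N:1]/c1ccc(Cl)cc1>>C[C:2](=[CH2:6])/[CH:5]=[C:4](/C)[NH:1]c1ccc(Cl)cc1`. On the left, C2 bears two methyl groups; C6 is the carbon of one of them, and H6 is one of its hydrogens. C2 is double-bonded to C5, which carries one hydrogen and is singly bonded to C4. C4 bears a third methyl group and is double-bonded to N1, and N1 carries a para-chlorophenyl group and no hydrogen. The step drawn here, read from left to right, is a [1,5] sigmatropic shift of hydrogen from a methyl group, cis to the imine carbon and facing the lone pair of nitrogen, to the nitrogen of a 1-azadiene, giving a dienamine. The H6-C6 bond breaks and the new H6-N1 bond forms. Along the chain from C6 to N1, C6-C2 rises to a double bond, C2-C5 drops to a single bond, C5-C4 rises to a double bond, and C4-N1 drops to a single bond. In the product, C6 is a methylene end and N1 now bears the former H6.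

Gas phase, electronic energies, barriers from the reactant at its lowest located minimum; the geometries come from B3LYP-D3(BJ)/def2-SVP. +4.1 kcal/mol: by so much this step's barrier moves from B3LYP-D3(BJ)/def2-SVP, 24.9 kcal/mol, to ωB97M-V/def2-TZVP, 29.0 kcal/mol. The median move among 193 steps of its class computed alike is +4.1 kcal/mol; eight of ten are found in the span from +3.4 kcal/mol to +4.7 kcal/mol: this step lies inside that span. The class's median added to the barrier at B3LYP-D3(BJ)/def2-SVP estimates the barrier at ωB97M-V/def2-TZVP for a next step computed alike, 0.7 kcal/mol being the allowance: among the steps counted the allowance covered eight of ten or more. Taken as it is, this step's barrier at B3LYP-D3(BJ)/def2-SVP misses the one at ωB97M-V/def2-TZVP by 4.1 kcal/mol; the class's median added gives a sum of 29.0 kcal/mol, 0.0 kcal/mol away: within the allowance. This step belongs to the 193 steps counted.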